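The methyl member is `C[n:1]1[n:6][cH:4][n:7][n:9]1>>C[N-:1][N+:6]#[CH:4].[N:7]#[N:9]`, and the 4-methoxyphenyl member is `COc1ccc(-[n:1]2[n:6][cH:4][n:7][n:9]2)cc1>>COc1ccc([N-:1][N+:6]#[CH:4])cc1.[N:7]#[N:9]`. The two reactions shown share their class: either one, taken from left to right as drawn, is a loss of dinitrogen from a 2-substituted tetrazole to a nitrile imine.

The single change between the two structures is the group on N1: a methyl group in the methyl member, a 4-methoxyphenyl group in the 4-methoxyphenyl member. On the left-hand side of each reaction stands one molecule, with a five-membered ring of the atoms N1, N6, C4, N7 and N9. On the right-hand side stand two molecules. One is an open chain of N1, N6 and C4, drawn with a negative charge on N1 and a positive charge on N6; the other is dinitrogen, made of N7 and N9. Two ring bonds are gone in both reactions: C4-N7 breaks, and N1-N9 breaks. No bond on the right-hand side joins two atoms that are unbonded on the left-hand side. C4-N6 is drawn as a triple bond on the right-hand side, and so is N7-N9. The changed group is attached directly to N1 on each side, and N1 is an atom that loses its bond to N9. In the 4-methoxyphenyl member, a carbon of the benzene ring is bonded to N1, and the methoxy group stands on the ring carbon opposite that one, further off from N1.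

What is compared throughout is the reaction energy at B3LYP-D3(BJ)/def2-SVP in the gas phase; structures are not part of the comparison: reactants and products are those of B3LYP-D3(BJ)/def2-SVP, and so are the harmonic frequencies; a difference of 1.0 kcal/mol or less is too close to call; above that, the lower reaction energy is the more negative or less positive one; a reaction energy is, for both members, the difference between the separate, relaxed molecules of the two sides, left-hand side subtracted from right-hand side; in the free energies the temperature is 298.15 K and each molecule is an ideal gas at 1 atm; both reactions split one molecule into two; the entropy gained with the new free motion enters only the free energy, with a minus sign. The reaction energies in electronic energy are 26.7 kcal/mol (the methyl member) and 22.2 kcal/mol (the 4-methoxyphenyl member): the 4-methoxyphenyl member is lower in reaction energy by 4.5 kcal/mol. The methyl member has a reaction energy of 10.3 kcal/mol in free energy, the 4-methoxyphenyl member one of 6.0 kcal/mol; the 4-methoxyphenyl member's reaction energy is the lower of the two, by 4.3 kcal/mol. The 4-methoxyphenyl member's reaction energy less the methyl member's equals the energy of an exchange on paper, in which the 4-methoxyphenyl member's reaction runs forwards and the methyl member's backwards. On going from electronic energy to free energy the reaction energy of the methyl member shifts by -16.4 kcal/mol, the one of the 4-methoxyphenyl member by -16.2 kcal/mol: the difference goes from -4.5 kcal/mol to -4.3 kcal/mol, a change of 0.2 kcal/mol. For this class the count runs over 46 pairs, which draw on 46 reactions: one reaction energy shifts by 16.2 kcal/mol and a pair's difference by 0.3 kcal/mol (median sizes); in eight pairs out of ten the difference changes by 0.9 kcal/mol at most; for the 29 pairs that can be ranked in electronic energy, the ranking in free energy is the same in 23, reversed in none and too close to call in 6; that count includes this pair. Looking ahead to the next pair of this class, take the difference in free energy to be its value in electronic energy: within 0.9 kcal/mol of that value eight times out of ten; of the 29 ranked pairs the ranking survives in 23; the 0.3 kcal/mol of a difference compares with 16.2 kcal/mol for a reaction energy on its own: at least double; what is measured is the change of the kind of energy, not the error of the harmonic treatment. In this pair the difference changes by 0.2 kcal/mol, within the rule's 0.9 kcal/mol; the 4-methoxyphenyl member stays the lower member, in electronic energy and in free energy.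

How often such an estimate holds was counted on some computed cases of the class; for further cases it may hold less often.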